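Start with the drawing, the one part of this problem that needs no trust: `COc1cccc([C:6]2=[C:7](C(F)(F)F)[CH2:1][O:5][C:9](=O)[CH2:4]2)c1>>COc1cccc([C:6]([C:7](C(F)(F)F)=[CH2:1])=[CH2:4])c1.O=[C:9]=[O:5]`. The reactant holds one ring of six atoms, and an aryl ring with a methoxy group hangs from it. That aryl ring sits on C6, and the trifluoromethyl group sits on C7, the other end of the ring's double bond. C1 and C4 are methylene carbons: C1 stands between C7 and O5, and C4 stands between C6 and C9. C9 is the carbonyl carbon of the ester group, and O5 is its ring oxygen. What must change can be read off as well. C4-C9 breaks and C1-O5 breaks. O5-C9 rises to a double bond, so C9 leaves with both its oxygens as carbon dioxide. C4-C6 and C7-C1 each rise to a double bond, while C6-C7 drops to a single bond. As drawn, from left to right, this step is a retro-hetero-Diels-Alder loss of carbon dioxide from a 3,6-dihydro-2-pyranone to a diene.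

What has to be known now? How high does the saddle point between these two ends stand, and is that one number or several? Any figure needs its terms stated: unless something else is named, an energy here is an electronic energy at ωB97M-V/def2-TZVP on geometries from B3LYP-D3(BJ)/def2-SVP in the gas phase, and a barrier is counted from the reactant at its lowest located minimum. On those terms, the step faces a barrier in electronic energy above the reactant at its lowest located minimum at ωB97M-V/def2-TZVP//B3LYP-D3(BJ)/def2-SVP in the gas phase that comes to 43.1 kcal/mol.

A careful reader asks at once what that figure owes to the method. What does each method give for one and the same set of structures? Keeping the structures of the saddle point and of the minima on both sides as B3LYP-D3(BJ)/def2-SVP gave them, the barrier in electronic energy above the reactant at its lowest located minimum in the gas phase is 37.4 kcal/mol at B3LYP-D3(BJ)/def2-SVP, 40.3 kcal/mol at PBE0-D3(BJ)/def2-TZVP, 41.3 kcal/mol at ωB97X-D/6-311+G(d,p), 42.5 kcal/mol at ωB97X-D/def2-TZVP and 43.1 kcal/mol at ωB97M-V/def2-TZVP.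

How large is each difference, counted from the method that supplied the geometries? Take the comparisons one at a time. Set against B3LYP-D3(BJ)/def2-SVP, PBE0-D3(BJ)/def2-TZVP//B3LYP-D3(BJ)/def2-SVP raises the barrier, counted from the reactant at its lowest located minimum, by 2.9 kcal/mol, both in electronic energy in the gas phase. For the second comparison, set against B3LYP-D3(BJ)/def2-SVP, ωB97X-D/6-311+G(d,p)//B3LYP-D3(BJ)/def2-SVP raises the barrier, counted from the reactant at its lowest located minimum, by 4.0 kcal/mol, both in electronic energy in the gas phase. The third comparison remains: set against B3LYP-D3(BJ)/def2-SVP, ωB97X-D/def2-TZVP//B3LYP-D3(BJ)/def2-SVP raises the barrier, counted from the reactant at its lowest located minimum, by 5.1 kcal/mol, both in electronic energy in the gas phase.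

One question is still open: what does a surrounding continuum do to this saddle point? For the polar medium, two models answer. Going from the gas phase to a conductor-like polarizable continuum model of acetonitrile at B3LYP-D3(BJ)/def2-SVP, in electronic energy, moves the barrier, counted from the reactant at its lowest located minimum, by 0.8 kcal/mol, which counts as about the same, and going from the gas phase to the SMD (solvation model based on density) continuum model of acetonitrile at B3LYP-D3(BJ)/def2-SVP, in electronic energy, moves the barrier, counted from the reactant at its lowest located minimum, by 0.1 kcal/mol, which counts as about the same. The second solvent gets the same two tests. Going from the gas phase to a conductor-like polarizable continuum model of toluene at B3LYP-D3(BJ)/def2-SVP, in electronic energy, moves the barrier, counted from the reactant at its lowest located minimum, by 0.4 kcal/mol, which counts as about the same, and going from the gas phase to the SMD (solvation model based on density) continuum model of toluene at B3LYP-D3(BJ)/def2-SVP, in electronic energy, moves the barrier, counted from the reactant at its lowest located minimum, by 0.4 kcal/mol, which counts as about the same.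

That leaves the far end of the path, where the diene and carbon dioxide stand apart from the ring. How do the two ends compare? The step shows a reaction energy of -2.7 kcal/mol in electronic energy between the minima at the two ends of the path at B3LYP-D3(BJ)/def2-SVP in the gas phase. The calculation also gives a reaction energy of -2.4 kcal/mol in electronic energy between the minima at the two ends of the path at ωB97M-V/def2-TZVP//B3LYP-D3(BJ)/def2-SVP in the gas phase.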